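Here is the reaction on the board: `C#[C:7][CH2:6][N:2](C)[C:5](C)=O>>C[N:2]=[CH2:6].C#[C:7][C:5](C)=O`.

What would you think first, looking at that? The forecaster thought of a single concerted fragmentation through four centers.

Read the drawing with me. C6 is a methylene carbon between the amide nitrogen N2 and the alkyne carbon C7, and C5 is the carbonyl carbon on N2. Across the arrow, C5-C7 forms, C6-C7 breaks, N2-C5 breaks, and C6-N2 rises to a double bond. So two bonds break and one new bond forms between atoms that were apart. N2, C6, C7 and C5 make a ring of four atoms at the transition state.

What should make this costly? The forecaster reasoned that N2-C5 would be strengthened by delocalization of the nitrogen lone pair into the carbonyl group, and that breaking it would sacrifice that stabilization. The forecaster judged C6-C7 to be a short and strong bond from a saturated carbon to an alkyne carbon. The forecaster argued that the four-membered geometry would force poor orbital overlap for the forming C5-C7 bond.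

How high, then? The forecaster expected a barrier in the range typical of concerted four-center fragmentations of neutral closed-shell molecules.

And the geometry at the saddle point? The forecaster expected the forming C5-C7 bond to be still clearly stretched there. The forecaster expected the breaking N2-C5 bond to be lengthened beyond an amide bond. The forecaster concluded that bond making and bond breaking would be comparably advanced, and that the transition state would sit midway along the path.

Now open the calculation and take the energies in turn. For its ground rules, what follows is electronic energy at M06-2X/def2-TZVP on geometries from B3LYP-D3(BJ)/def2-SVP in the gas phase wherever nothing else is named, with each barrier counted from the minimum at the reactant end of the path.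

Where do the two ends of the path lie relative to each other? The calculation gives a reaction energy of 33.6 kcal/mol in electronic energy between the minima at the two ends of the path at M06-2X/def2-TZVP//B3LYP-D3(BJ)/def2-SVP in the gas phase.

How high is the pass between them? The computed step has an 87.9 kcal/mol barrier in electronic energy above the minimum at the reactant end of the path at M06-2X/def2-TZVP//B3LYP-D3(BJ)/def2-SVP in the gas phase. The blind forecast of 60.0 kcal/mol for the barrier in electronic energy above the minimum at the reactant end of the path at M06-2X/def2-TZVP//B3LYP-D3(BJ)/def2-SVP in the gas phase lies 27.9 kcal/mol under the calculated value.

Next, the saddle point itself. It has a single imaginary frequency of 336i cm-1. Which bonds move in that mode? C5-C7 makes up 64% of the stretching of the three forming and breaking bonds in the imaginary mode; C6-C7 makes up 24% of the stretching of the three forming and breaking bonds in the imaginary mode; N2-C5 makes up 11% of the stretching of the three forming and breaking bonds in the imaginary mode.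

Take C5-C7, the new bond. The optimised structure has C5-C7 at 2.24 Å at the transition state. The forecast of 2.05 Å for C5-C7 is 0.19 Å shorter than the calculated value. The path closes with C5-C7 at 1.47 Å at the product end of the path.

Now N2-C5, the bond to the nitrogen. You start from N2-C5 at 1.38 Å at the reactant end of the path and arrive at N2-C5 at 1.57 Å at the transition state. The forecast of 1.90 Å for N2-C5 is 0.33 Å longer than the calculated value.

What of the third bond, C6-C7? Its path opens with C6-C7 at 1.47 Å at the reactant end of the path, and the saddle point has C6-C7 at 2.49 Å at the transition state. C5-C7 at the transition state, 2.24 Å, is shorter than C6-C7, 2.49 Å.

How far has each bond come? For that you need a measure: bond orders are Wiberg bond orders in the IAO basis and charges are IAO charges, at B3LYP-D3(BJ)/def2-SVP. At the saddle point you find a C5-C7 bond order of 0.32 at the transition state, a C6-C7 bond order of 0.13 and an N2-C5 bond order of 0.76. The bond order of N2-C5 at the transition state, 0.76, is larger than that of C6-C7, 0.13. The bond between N2 and C6 shows a C6-N2 bond order of 1.65 at the transition state.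

Does the charge move as well? On C7 the path opens with a charge of -0.05 e on C7 at the reactant end of the path, and the saddle point has a charge of -0.34 e on C7 at the transition state. On C6 you go from a charge of -0.15 e on C6 at the reactant end of the path to a charge of 0.01 e on C6 at the transition state.

Turn the bond orders into progress. C5-C7 stands at 31% of its change in bond order, C6-C7 stands at 88% of its change in bond order, and N2-C5 stands at 36% of its change in bond order. Against the forecast that making and breaking would be comparably advanced, the breaking of C6-C7 runs well ahead of the making of C5-C7. At the transition state, C6-C7 is further along than C5-C7, and at the transition state, N2-C5 is less advanced than C6-C7. Along the path C5-C7 lags behind C6-C7, and along the path C6-C7 changes before N2-C5. Along the path the bonds change in one stage.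

So where does the saddle point sit as a whole? On average the three forming and breaking bonds stand at 51% of their change in bond order at the transition state. The blind forecast that the transition state would be central holds: this is a central transition state.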